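`C[C:1]([CH:8]=[O:5])=[CH2:4]`

Bonds to keep straight for this one: C4-O5 forms, and it is the only new bond. Nothing on the list breaks outright; the other three only shift their order. The step is `C[C:1]([CH:8]=[O:5])=[CH2:4]>>C[C:1]1=[CH:8][O:5][CH2:4]1`.

Reading the reactant `C[C:1]([CH:8]=[O:5])=[CH2:4]`: C1 carries a methyl group, the terminal methylene C4 by a double bond, and the aldehyde carbon C8 by a single bond. C8 is double-bonded to O5. That gives a four-atom chain, C4, C1, C8, O5, with the two double bonds at its outer positions. In the product `C[C:1]1=[CH:8][O:5][CH2:4]1` the chain is closed into a four-membered ring with the oxygen in it, and the one remaining double bond sits in the middle. So, as drawn, C1-C4 drops to a single bond, C1-C8 rises to a double bond, and C8-O5 drops to a single bond. The methyl group on C1 is a spectator; it is bonded to the same atom on both sides.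

Questions for the saddle point: how close are C4 and O5 there? How far has the new bond come? Where do the three ring bonds that change order stand? Does the structure look like the open aldehyde or like the ring?

The saddle point and the energies are the RGD1 data set's: electronic energies at B3LYP-D3/TZVP in the gas phase, each side as the set optimised it. The set assigned the saddle point to this reaction with a trained classifier and reports no path followed from it at a DFT level. Bond orders (Wiberg, IAO basis) and IAO charges are ours, at B3LYP-D3(BJ)/def2-SVP on the set's geometries.

The reacting atoms form a ring of four atoms at the transition state. The optimised structure has C4-O5 measuring 1.97 Å at the transition state, with a C4-O5 bond order of 0.58. On how far the new bond has come: C4-O5 stands at 60% of its change in bond order.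

Now the three bonds that change order. Around the ring, the calculation finds a C1-C4 bond order of 1.27, a C1-C8 bond order of 1.49 and a C8-O5 bond order of 1.37. On the question of which side the structure looks like: the saddle point is central.

Only now the energies. How high is the climb to close the ring? The computed answer is a barrier above the reactant that comes to 58.6 kcal/mol. How do the open aldehyde and the ring compare? Between the two sides stands a 33.0 kcal/mol reaction energy. And the way back, ring opening to the aldehyde? For that direction there is a reverse barrier above the product that comes to 25.6 kcal/mol.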